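What is the barrier of the step `c1ccccc1-c1n[c:4]([O-:7])n(c1)Cc1ccccc1.[CH3:1][Br:2]>>c1cccc(c1)-c1n[c:4]([O:7][CH3:1])n(c1)Cc1ccccc1.[Br-:2]`, and what does that number depend on?

The bond O7-C1 forms and the bond C1-Br2 breaks. In the reactants, O7 is bonded to C4 and bears the formal negative charge, while C1 is the carbon of the bromomethane and is bonded to Br2. The substrate has a five-membered ring with two nitrogens, with a benzyl group on one nitrogen and a phenyl group on a ring carbon. In the products, O7 is bonded to both C4 and C1, and Br2 is a bromide ion that bears the negative charge. What happens here is a substitution of halide by an aryloxide.

Three questions are open. How high is the saddle point? How does the number shift from one kind of energy to the next? Which zero is it counted from?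

Throughout, barriers count from the separate molecules, in gas-phase electronic energy, unless noted. Both geometries and energies are those of a neural network potential, OrbMol v2.

In the calculation the step has a barrier of 2.1 kcal/mol in electronic energy above the separated molecules. The path was followed from a single initial conformer.

The next number brings in the vibrations. The treatment of low modes after Grimme gives each vibration an entropy between that of a harmonic oscillator and that of a free rotor, the closer to the rotor the softer the vibration, and it keeps zero-point energy and enthalpy harmonic. On this footing the step has a barrier of 13.7 kcal/mol in free energy (low modes treated after Grimme, 1 atm and 298 K) above the separate molecules. Free energy in place of electronic energy raises the barrier counted from the separate molecules by 11.6 kcal/mol.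

A barrier is a difference between two energies, and the lower of the two can be chosen. For the substrate and the bromomethane there are two candidates: the partners apart, and the partners held together as one minimum. With the second zero, the same saddle point carries a barrier of 13.4 kcal/mol in electronic energy above the two partners' complex. Its counterpart with the vibrations included is a barrier of 14.1 kcal/mol in free energy above the partners' complex. The electronic barrier is 11.3 kcal/mol higher from the complex of both partners than from the separated molecules. The potential approximates ωB97M-V in def2-TZVPD.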